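The bonds to follow are all in `O=[C:1]1[CH:3]=[C:5](c2ccoc2)[C@H:2]1F>>O=[C:1]=[CH:3]/[C:5](c1ccoc1)=[CH:2]/F`. C1-C2 breaks, and that opens the four-membered ring made up of C1, C3, C5 and C2. C1-C3 rises to a double bond, C5-C2 rises to a double bond, and C3-C5 drops to a single bond. C1 keeps its oxygen, C2 keeps its fluorine, and C5 keeps the five-membered oxygen ring, which carries none of the changing bonds. One bond is lost outright and none is new; the other three change their order. The step drawn here, read from left to right, is an electrocyclic ring opening of a cyclobutenone to a vinylketene.

A synthetic chemist wants one figure for a step like this, yet one saddle point can be quoted as several figures, all correct. So the questions are plain. How high is the climb? From which starting point is it counted? How far does the figure move when the method changes, and when a solvent surrounds the molecule?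

Ground rules come first: what follows is electronic energy at ωB97M-V/def2-TZVP on geometries from B3LYP-D3(BJ)/def2-SVP in the gas phase wherever nothing else is named, with each barrier counted from the reactant at its lowest located minimum. The calculation gives the step a 26.2 kcal/mol barrier in electronic energy above the reactant at its lowest located minimum at ωB97M-V/def2-TZVP//B3LYP-D3(BJ)/def2-SVP in the gas phase.

Take the starting point next. The reactant is a single molecule, so there are no separated partners to count from. The minimum at the reactant end of the path is a starting point of its own. Counted from there, the step has a 26.3 kcal/mol barrier in electronic energy above the minimum at the reactant end of the path at ωB97M-V/def2-TZVP//B3LYP-D3(BJ)/def2-SVP in the gas phase.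

Now hold the structures still and change only the way the energy is worked out at them. With the saddle point and the minima on both sides kept as optimised at B3LYP-D3(BJ)/def2-SVP, the barrier in electronic energy above the reactant at its lowest located minimum in the gas phase comes to 22.3 kcal/mol at B3LYP-D3(BJ)/def2-SVP, 23.3 kcal/mol at B3LYP/6-31G(d), 22.8 kcal/mol at B3LYP-D3(BJ)/6-31G(d) and 26.2 kcal/mol at ωB97M-V/def2-TZVP. What does one such change do against the method that produced the geometries? In electronic energy in the gas phase, the change from B3LYP-D3(BJ)/def2-SVP to B3LYP-D3(BJ)/6-31G(d)//B3LYP-D3(BJ)/def2-SVP moves the barrier, counted from the reactant at its lowest located minimum, by 0.4 kcal/mol, which counts as about the same.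

Last comes the solvent, with two continuum models for each of two solvents. For the first solvent, going from the gas phase to a conductor-like polarizable continuum model of acetonitrile at B3LYP-D3(BJ)/def2-SVP, in electronic energy, raises the barrier, counted from the reactant at its lowest located minimum, by 2.2 kcal/mol. With the other model for that solvent, going from the gas phase to the SMD (solvation model based on density) continuum model of acetonitrile at B3LYP-D3(BJ)/def2-SVP, in electronic energy, raises the barrier, counted from the reactant at its lowest located minimum, by 2.9 kcal/mol. Turning to the second solvent, going from the gas phase to a conductor-like polarizable continuum model of toluene at B3LYP-D3(BJ)/def2-SVP, in electronic energy, raises the barrier, counted from the reactant at its lowest located minimum, by 1.2 kcal/mol. With its other model, going from the gas phase to the SMD (solvation model based on density) continuum model of toluene at B3LYP-D3(BJ)/def2-SVP, in electronic energy, raises the barrier, counted from the reactant at its lowest located minimum, by 1.9 kcal/mol.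

What remains is where the step leads, the open-chain `O=C=C/C(=C/F)c1ccoc1`. The step has a reaction energy of 0.4 kcal/mol in electronic energy between the minima at the two ends of the path at B3LYP-D3(BJ)/def2-SVP in the gas phase. The path ends with a reaction energy of 2.7 kcal/mol in electronic energy between the minima at the two ends of the path at ωB97M-V/def2-TZVP//B3LYP-D3(BJ)/def2-SVP in the gas phase.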